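Which bonds form between the labelled atoms in `O=c1o[cH:8][cH:3][cH:2][cH:6]1.FC(F)(F)c1ccc([C:9]#[CH:5])cc1>>O=C1O[C@H:8]2[CH:3]=[CH:2][C@@H:6]1[C:9](c1ccc(C(F)(F)F)cc1)=[CH:5]2`, and where does this step stand in its class?

In `O=c1[cH:6][cH:2][cH:3][cH:8]o1`, C6 carries one hydrogen and stands next to the carbonyl carbon of the ring, and C8 carries one hydrogen and stands next to the ring oxygen. In `[CH:5]#[C:9]c1ccc(C(F)(F)F)cc1`, C9 carries a phenyl ring with a trifluoromethyl group para to the alkyne, and C5 is the terminal carbon with one hydrogen. As drawn, from left to right, this step is a Diels-Alder reaction of a 2-pyrone with an alkyne.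

The product is `O=C1O[C@H:8]2[CH:3]=[CH:2][C@@H:6]1[C:9](c1ccc(C(F)(F)F)cc1)=[CH:5]2`, a bridged bicyclic lactone. Its carbon skeleton is a six-membered ring, spanned by a bridge made of the carbonyl carbon and the oxygen. C6-C9 is a new bond, joining the ring carbon beside the carbonyl group to the alkyne carbon that bears the aryl ring. C8-C5 is a new bond, joining the ring carbon beside the oxygen to the terminal alkyne carbon. No bond breaks as drawn. With the ring of the pyrone written in alternating bonds, C3-C8 drops to a single bond. C6-C2 drops to a single bond. C2-C3 rises to a double bond. C9-C5, a triple bond in the alkyne, is a double bond in the product. C8 and C6 are the two stereocentres drawn in the product, each with one hydrogen. C9 is now an alkene carbon bearing the aryl ring, and C5 is an alkene carbon bearing one hydrogen.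

Electronic energies in the gas phase are used throughout; the geometries come from B3LYP-D3(BJ)/def2-SVP and stay the same at both levels; by reaction energy is meant the difference between the separate, relaxed molecules of the two sides. This step's reaction energy is -27.4 kcal/mol at B3LYP/def2-SVP and -36.4 kcal/mol at B3LYP-D3(BJ)/def2-SVP; that is a shift of -9.0 kcal/mol. Over 389 counted steps of this class, the shift has a median of -9.0 kcal/mol, eight of ten from -10.6 kcal/mol to -7.8 kcal/mol; among those counted, this step lies inside that span. As to a further step of the class, its reaction energy at B3LYP/def2-SVP less 9.0 kcal/mol stands for the one at B3LYP-D3(BJ)/def2-SVP; 1.6 kcal/mol is the margin, as far as that span reaches from the median; such a margin covers the move from one level to the other and says nothing of the error left at the second. Worked on this step, -27.4 kcal/mol less 9.0 kcal/mol makes -36.4 kcal/mol: the value at B3LYP-D3(BJ)/def2-SVP, to the tenth.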